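Notes to self: one saddle point, several barriers.

Reaction first: `F[C:4]([CH:7]=[CH2:1])=[CH2:3].CN(C)C(=O)C[CH:2]=[O:9]>>CN(C)C(=O)C[C@@H:2]1[CH2:1][CH:7]=[C:4](F)[CH2:3][O:9]1`. On the left, fluorine stands on C4, an inner carbon of the diene, right next to the methylene end C3. C7 carries only hydrogen, and C1 is the other methylene end. In the partner, the aldehyde carbon C2 carries a hydrogen and a methylene group, and that methylene links it to the dimethylamide group.

Comparing the two sides, two bonds form, C1-C2 and C3-O9. C2-O9 drops to a single bond, C1-C7 and C4-C3 each drop to a single bond, and C7-C4 rises to a double bond. C1, C2, O9, C3, C4 and C7 make up a six-membered ring in the product, with fluorine still on C4. The transition state is endo.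

The step drawn here, read from left to right, is a hetero-Diels-Alder reaction of a diene with a heterodienophile.

How high is the barrier of this step? What becomes of that number when the kind of energy changes, and what when the level changes on the same geometries?

Unless something else is named, barriers are counted from the separated molecules and given in electronic energy, in the gas phase, at ωB97M-V/def2-TZVP//B3LYP-D3(BJ)/def2-SVP. On that footing the calculation finds a barrier of 25.9 kcal/mol above the separated molecules, in electronic energy at ωB97M-V/def2-TZVP//B3LYP-D3(BJ)/def2-SVP in the gas phase.

Zero-point energy comes in next, and the saddle point has a barrier of 28.2 kcal/mol above the separated molecules, in electronic energy with zero-point energy at ωB97M-V/def2-TZVP//B3LYP-D3(BJ)/def2-SVP in the gas phase. Enthalpy is the next kind, with a barrier of 27.0 kcal/mol above the separated molecules, in enthalpy at ωB97M-V/def2-TZVP//B3LYP-D3(BJ)/def2-SVP in the gas phase. Harmonic free energy brings a barrier of 42.6 kcal/mol above the separated molecules, in free energy (harmonic, 1 atm) at ωB97M-V/def2-TZVP//B3LYP-D3(BJ)/def2-SVP in the gas phase.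

The treatment of low modes after Grimme places each vibration's entropy between that of a harmonic oscillator and that of a free rotor, closer to the rotor the softer the vibration, while zero-point energy and enthalpy stay harmonic.

With those low modes the computed figure is a barrier of 42.8 kcal/mol above the separated molecules, in free energy (low modes after Grimme, 1 atm) at ωB97M-V/def2-TZVP//B3LYP-D3(BJ)/def2-SVP in the gas phase. The last switch is the standard state, and the harmonic treatment there gives a barrier of 40.7 kcal/mol above the separated molecules, in free energy (harmonic, 1 M) at ωB97M-V/def2-TZVP//B3LYP-D3(BJ)/def2-SVP in the gas phase. With the low modes after Grimme, the same switch leaves a barrier of 41.0 kcal/mol above the separated molecules, in free energy (low modes after Grimme, 1 M) at ωB97M-V/def2-TZVP//B3LYP-D3(BJ)/def2-SVP in the gas phase.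

Now the level, with the structures held fixed: the barrier in electronic energy above the separated molecules in the gas phase, always with the saddle point and the minima on both sides as optimised at B3LYP-D3(BJ)/def2-SVP, comes to 18.2 kcal/mol at B3LYP-D3(BJ)/def2-SVP, 24.4 kcal/mol at M06-2X/6-311+G(d,p), 26.0 kcal/mol at M06-2X/def2-TZVP, 25.3 kcal/mol at ωB97X-D/6-311+G(d,p) and 25.9 kcal/mol at ωB97M-V/def2-TZVP. Read as shifts, with B3LYP-D3(BJ)/def2-SVP as the reference, M06-2X/6-311+G(d,p)//B3LYP-D3(BJ)/def2-SVP gives a barrier, counted from the separated molecules, that is 6.2 kcal/mol higher, in electronic energy in the gas phase. For the larger basis of that functional, with B3LYP-D3(BJ)/def2-SVP as the reference, M06-2X/def2-TZVP//B3LYP-D3(BJ)/def2-SVP gives a barrier, counted from the separated molecules, that is 7.8 kcal/mol higher, in electronic energy in the gas phase. The remaining one goes the same way: with B3LYP-D3(BJ)/def2-SVP as the reference, ωB97X-D/6-311+G(d,p)//B3LYP-D3(BJ)/def2-SVP gives a barrier, counted from the separated molecules, that is 7.1 kcal/mol higher, in electronic energy in the gas phase.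

Where does the step lead? Ring closure comes with a reaction energy of -17.4 kcal/mol between the minima at the two ends of the path, in electronic energy at B3LYP-D3(BJ)/def2-SVP in the gas phase. The same path also carries a reaction energy of -18.8 kcal/mol between the minima at the two ends of the path, in electronic energy at ωB97M-V/def2-TZVP//B3LYP-D3(BJ)/def2-SVP in the gas phase.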